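What does the barrier of `CS[C:8](=[S:4])[O:5][CH2:3][CH2:9]CCl>>CS[C:8]([SH:4])=[O:5].ClC[CH:9]=[CH2:3]` come to in two kinds of calculation on one set of geometries, and what is the allowance for a next step of its class?

Start with the bonds: H9-S4 has to form, while H9-C9 and C3-O5 have to break. As drawn, from left to right, this step is a Chugaev elimination. The reactant is a xanthate ester. Its carbon C8 bears a methylthio group, a double bond to S4 and a single bond to O5. O5 is joined to the methylene carbon C3, and C3 to C9, which bears H9 and a chloromethyl group. In one product, O5-C8 rises to a double bond and C8-S4 drops to a single bond, leaving S4 bearing the former H9. In the other, C9-C3 rises to a double bond, with the chloromethyl group on C9.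

Counted from the reactant at its lowest located minimum: electronic energies, gas phase, geometries from B3LYP-D3(BJ)/def2-SVP throughout. This step's barrier reads 40.2 kcal/mol at B3LYP/def2-SVP and 40.8 kcal/mol at B3LYP-D3(BJ)/def2-SVP, a move by +0.6 kcal/mol. Over 105 steps of the class, computed alike, that change has a median of -0.4 kcal/mol; its middle eight tenths run from -1.7 kcal/mol to +0.7 kcal/mol: this step lies inside that span. A small median move, -0.4 kcal/mol: the allowance is what to mind; take the barrier at B3LYP/def2-SVP of a next step computed alike and add the median of its class; the barrier at B3LYP-D3(BJ)/def2-SVP should lie within 1.3 kcal/mol of that: it held in eight of ten or more of these steps. Left as it stands, this step's 40.2 kcal/mol at B3LYP/def2-SVP lies 0.6 kcal/mol from its barrier at B3LYP-D3(BJ)/def2-SVP; the class's median added gives a sum of 39.8 kcal/mol, 1.0 kcal/mol away: within the allowance; on this step the median added makes the miss larger, not smaller. The 105 steps counted include this step.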